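`C[c:1]1[n:2][n:8][n:5](-c2cccc(-c3ccc(Cl)cc3)c2)[n:7]1`

The bonds at stake are C1-N2, N5-N8, C1-N7 and N8-N2, in `C[c:1]1[n:2][n:8][n:5](-c2cccc(-c3ccc(Cl)cc3)c2)[n:7]1>>C[C:1]#[N+:7][N-:5]c1cccc(-c2ccc(Cl)cc2)c1.[N:2]#[N:8]`. As drawn, from left to right, this step is a loss of dinitrogen from a 2,5-disubstituted tetrazole to a nitrile imine. The reactant is one neutral molecule built around a five-membered ring of four nitrogens and one carbon. Going round the ring, the atoms run C1, N2, N8, N5, N7 and back to C1, and all five are reacting atoms. C1 is the ring carbon and carries a methyl group. N5 carries the aryl group, while N2, N8 and N7 carry no substituent. That aryl group is a phenyl ring bonded directly to N5, with a second phenyl ring at its meta position, and this second ring has a chlorine para to the bond between the two rings. The chlorine and both phenyl rings lie outside the set of reacting atoms. Two ring bonds break: C1-N2 and N5-N8. Cutting both splits the ring into two fragments, and every pair of atoms bonded in the products is already bonded in the ring. One fragment is the N8-N2 pair, now a neutral molecule with a triple bond between those two atoms. The other is an open chain running from C1 through N7 to N5. New in that chain are the triple bond drawn for C1-N7, a formal positive charge on N7 and a formal negative charge on N5. The methyl group stays on C1, and the aryl group stays on N5. Counted from the reactant at its lowest located minimum: electronic energies, gas phase, geometries from B3LYP-D3(BJ)/def2-SVP throughout. From B3LYP/def2-SVP to B3LYP-D3(BJ)/def2-SVP this step's barrier goes from 39.0 kcal/mol to 39.1 kcal/mol: by +0.1 kcal/mol. The 125 steps of its class computed alike show 0.0 kcal/mol in the median for that change, eight of ten between -0.5 kcal/mol and +0.2 kcal/mol: this step lies inside that span. The class's median move, 0.0 kcal/mol, is small: what counts on a next step of this class computed alike is the allowance: the barrier at B3LYP/def2-SVP with the median added came within 0.5 kcal/mol of the barrier at B3LYP-D3(BJ)/def2-SVP in eight of ten or more of these steps. For this step the sum is 39.0 kcal/mol and the barrier at B3LYP-D3(BJ)/def2-SVP 39.1 kcal/mol: 0.1 kcal/mol apart, within the allowance.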